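Notes on this one, starting with the forecaster's opening thought on seeing the structures: the groups on the reacting atoms should all help. The reaction as drawn: `O=[C:1]1[CH:5]=[C:6](c2ccccc2)[C@H:4]1c1cccnc1>>O=[C:1]=[CH:5]/[C:6](c1ccccc1)=[CH:4]\c1cccnc1`. As drawn, from left to right, this step is an electrocyclic ring opening of a cyclobutenone to a vinylketene.

Read the drawing slowly. The reactant holds a four-membered ring. Its atoms are C1, C5, C6 and C4. C1 carries the oxygen, C6 carries the phenyl group, and C4 carries the pyridyl ring and one hydrogen. C5 has one hydrogen as well. C1-C4 breaks. C1-C5 rises to a double bond, C6-C4 rises to a double bond, and C5-C6 drops to a single bond. In the product C1 has double bonds to oxygen and to C5, while the phenyl group and the pyridyl ring stand on the two ends of C6-C4. The oxygen stays on C1, and both aromatic rings keep their own bonds intact in the drawing.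

The forecaster reasoned that the phenyl group on C6 should lend the transition state some stabilization through conjugation. It judged that the pyridyl group on C4 should matter more. The forecaster pictured C4 taking on partial radical character during the stretch, and it reasoned that the aryl ring there would delocalize that density. The forecaster concluded that the barrier should sit somewhat below that of an unsubstituted cyclobutenone. It expected the step to be close to thermoneutral. The breaking bond would be well stretched but still present, since the forecaster expected the reorganizing pi system to be only partly formed. The forecaster concluded that the transition state should be central.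

Now the calculated path. The saddle point has a single imaginary frequency of 514i cm-1, and the path runs in one stage.

Energies next: energies are given in electronic energy at B3LYP-D3(BJ)/def2-TZVP//B3LYP-D3(BJ)/def2-SVP in the gas phase, unless something else is named, and a barrier is counted from the minimum at the reactant end of the path. The climb from `O=C1C=C(c2ccccc2)[C@H]1c1cccnc1` comes to a barrier of 23.2 kcal/mol in electronic energy above the minimum at the reactant end of the path at B3LYP-D3(BJ)/def2-TZVP//B3LYP-D3(BJ)/def2-SVP in the gas phase. The blind forecast of 27.0 kcal/mol for the barrier in electronic energy above the minimum at the reactant end of the path at B3LYP-D3(BJ)/def2-TZVP//B3LYP-D3(BJ)/def2-SVP in the gas phase lies 3.8 kcal/mol over the calculated value. Between `O=C1C=C(c2ccccc2)[C@H]1c1cccnc1` and `O=C=C/C(=C\c1cccnc1)c1ccccc1` the calculation places a reaction energy of -1.6 kcal/mol in electronic energy between the minima at the two ends of the path at B3LYP-D3(BJ)/def2-TZVP//B3LYP-D3(BJ)/def2-SVP in the gas phase.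

Next is the bond that breaks. The optimised reactant has C1-C4 measuring 1.58 Å at the reactant end of the path, and the saddle point has C1-C4 measuring 2.15 Å at the transition state. The forecast of 2.12 Å for C1-C4 is 0.03 Å shorter than the calculated value and counts as a hit.

Bonding and charge come next: by bond order is meant the Wiberg bond order in the IAO basis, by charge the IAO charge, at B3LYP-D3(BJ)/def2-SVP. The path starts with C1 with a charge of 0.38 e at the reactant end of the path and C4 with a charge of -0.17 e. The saddle point then has C1 with a charge of 0.42 e at the transition state and C4 with a charge of -0.24 e.

On to the bonds at the saddle point, which shows a bond order of 0.37 for C1-C4, a bond order of 1.34 for C1-C5 and a bond order of 1.24 for C6-C4. Beside them stands a bond order of 1.36 for C5-C6.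

How far along is the bond that breaks? C1-C4 stands at 61% of its change in bond order. The blind forecast that the transition state would be central does not hold: this is a late transition state. On the same geometries the more reliable ωB97M-V/def2-TZVP gives this step a barrier of 28.4 kcal/mol and a reaction energy of +2.1 kcal/mol. Whether the step is uphill or downhill therefore depends on the level.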